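In `C[C@@:3]12C[C@H](C=O)[C@@H:9]([N:2]=[N:1]1)[N:5]=[N:6]2>>C[C:3]1=[N:1][N:2]=[CH:9][C@@H](C=O)C1.[N:5]#[N:6]`, the bonds that have to break are C3-N6 and N5-C9, and no bond joins a pair of atoms that was unjoined on the left. The step drawn here, read from left to right, is a retro-Diels-Alder loss of dinitrogen from the bicyclic adduct of an azine and an alkene. The reactant `C[C@:3]12C[C@H](C=O)[C@H:9]([N:5]=[N:6]1)[N:2]=[N:1]2` is a bicycle with two bridgehead atoms, C3 and C9, linked by three bridges of two atoms each: N1 and N2 in one, N6 and N5 in another, and two carbons in the third. Each nitrogen bridge is drawn with a nitrogen-nitrogen double bond. Every ring of the bicycle has six members. C3 carries a methyl group and C9 a hydrogen atom. In the carbon bridge, a methylene carbon is bonded to C3, and the carbon bonded to C9 carries the formyl group. Two molecules stand on the product side. N5 and N6 make up dinitrogen, `[N:5]#[N:6]`, in which N6-N5 is a triple bond. The other product, `C[C:3]1=[N:1][N:2]=[CH:9][C@@H](C=O)C1`, has one six-membered ring, made of C3, N1, N2, C9 and the two carbons of the former carbon bridge. In this ring, C3-N1 rises to a double bond, C9-N2 rises to a double bond, and N2-N1 drops to a single bond. The energies are electronic, in the gas phase; the geometries come from B3LYP-D3(BJ)/def2-SVP and stay the same at both levels; a reaction energy is the difference between the separate, relaxed molecules of the two sides. This step's reaction energy reads -33.3 kcal/mol at B3LYP-D3(BJ)/def2-SVP and -36.3 kcal/mol at ωB97M-V/def2-TZVP; that is a shift of -3.0 kcal/mol. Within the class, over 538 counted steps, shifts run from -3.6 kcal/mol to -2.4 kcal/mol in eight cases of ten, with a median of -3.1 kcal/mol; among those counted, this step lies inside that span. For a further step of this class, the reaction energy at ωB97M-V/def2-TZVP is estimated as the one at B3LYP-D3(BJ)/def2-SVP less 3.1 kcal/mol, give or take 0.7 kcal/mol (how far the span above reaches from its median); the margin tells how well the one level can stand in for the other in this class, not how accurate either is. Applied to this step, the rule turns -33.3 kcal/mol into -36.4 kcal/mol (less 3.1 kcal/mol), against -36.3 kcal/mol at ωB97M-V/def2-TZVP, a gap of 0.1 kcal/mol, inside the margin.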